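The bonds to be made and broken are named by the labels in `C[S@@:8](=[O:9])[C:4]1(C#N)CCCC[CH2:6]1>>C[S:8][OH:9].N#C[C:4]1=[CH:6]CCCC1`. As drawn, from left to right, this step is a sulfoxide syn elimination. On the product side H6-O9 is the new bond; H6-C6 and C4-S8 are gone. The reactant `C[S@@:8](=[O:9])[C:4]1(C#N)CCCC[CH2:6]1` is a cyclohexane ring with a cyano group and a sulfoxide group on one and the same ring carbon. That carbon is C4: it is bonded to the cyano carbon, to S8, to C6 and to a ring methylene carbon, and it carries no hydrogen. C6 is a ring methylene carbon next to C4, and H6 is one of its two hydrogens. S8 carries a methyl group, a double bond to O9 and the bond to C4, and the drawing gives it a defined configuration. O9 has no other partner in the reactant. The product side holds two molecules. One is methanesulfenic acid, `C[S:8][OH:9]`, in which S8 bears the methyl group and a single bond to O9. The other is a cyclohexene, `N#C[C:4]1=[CH:6]CCCC1`, with the cyano group on C4: C6-C4 rises to a double bond in the ring, and C6 bears one hydrogen. No atom on either side carries a formal charge. By reaction energy is meant the difference between the separate, relaxed molecules of the two sides; one set of geometries, optimised at B3LYP-D3(BJ)/def2-SVP, serves both levels; electronic energies in the gas phase are used throughout. For this step the calculation gives a reaction energy of 0.0 kcal/mol at B3LYP/def2-SVP and of 9.4 kcal/mol at B3LYP-D3(BJ)/def2-SVP: a shift of +9.4 kcal/mol. Over 121 counted steps of this class, the shift has a median of +8.4 kcal/mol, eight of ten from +6.2 kcal/mol to +11.4 kcal/mol; among those counted, this step lies inside that span. For a further step of this class, the estimate of the reaction energy at B3LYP-D3(BJ)/def2-SVP is the value at B3LYP/def2-SVP plus 8.4 kcal/mol, usually to within 3.0 kcal/mol, that span's farthest reach from its median; it is the shift's spread that the margin measures: how near either level comes to the true value is another matter. On this step: 0.0 kcal/mol plus 8.4 kcal/mol gives 8.4 kcal/mol, against 9.4 kcal/mol at B3LYP-D3(BJ)/def2-SVP; the two values lie 1.0 kcal/mol apart, inside the margin; taken over unchanged, the value at B3LYP/def2-SVP would lie 9.4 kcal/mol from the one at B3LYP-D3(BJ)/def2-SVP.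

How often such an estimate holds was counted on some computed cases of the class; for further cases it may hold less often.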